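What barrier does the step `N#Cc1cccc([C:9]#[N+:8][O-:2])c1.C[C:4]#[CH:6]>>C[c:4]1[o:2][n:8][c:9](-c2cccc(C#N)c2)[cH:6]1` have, and what does its transition state look like?

The forecaster could see the structures, the bonds that change, the level and the medium. It could see no number of the calculation. The step drawn here, read from left to right, is a 1,3-dipolar cycloaddition of a nitrile oxide to an alkyne. Partner A is `N#Cc1cccc([C:9]#[N+:8][O-:2])c1`, which bears O2, N8 and C9, and partner B is `[CH:6]#[C:4]C`, which bears C4 and C6.

The drawn structures give the starting point. C9 carries the aryl ring, and that ring bears a cyano group in the meta position. N8 joins C9 to O2. In partner B a triple bond joins C4 and C6, C4 carries the methyl group and C6 carries a hydrogen. Two bonds form, C9-C6 and O2-C4. They close a ring of five atoms, which runs O2, N8, C9, C6, C4. In that ring C6 stands between the carbon with the aryl ring and the carbon with the methyl group.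

The forecaster reasoned that the linear triple bond would have to bend on the way to the transition state, and it thought that this would slow the step. The cyano group should lower the frontier orbitals of partner A slightly and should make it a bit more electrophilic. The forecaster judged this effect to be modest from the meta position. It inferred a figure for the barrier above the complex of the two partners from these points. For the geometry, the forecaster thought that the contact between C9 and C6 would be the stronger interaction. It expected a definite distance for each forming bond, and it expected the carbon-oxygen distance to be the longer of the two. The forecaster concluded that both bonds would stand far from their final lengths at the saddle point and that the alkyne would be only partly bent. The step should be strongly exothermic, and the forecaster expected an early transition state.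

The calculation locates a saddle point with a single imaginary frequency of 427i cm-1. Take C9-C6 there: the optimised structure has C9-C6 measuring 2.22 Å at the transition state. The forecast of 2.20 Å for C9-C6 is 0.02 Å shorter than the calculated value and counts as a hit. The finished ring has C9-C6 measuring 1.43 Å at the product end of the path. For O2-C4 the saddle point shows O2-C4 measuring 2.43 Å at the transition state. The forecast of 2.40 Å for O2-C4 is 0.03 Å shorter than the calculated value and counts as a hit. The finished ring has O2-C4 measuring 1.35 Å at the product end of the path. In the motion across the saddle point, C9-C6 makes up 69% of the stretching of the two forming bonds in the imaginary mode, and O2-C4 makes up 31% of the stretching of the two forming bonds in the imaginary mode.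

How far have the bonds come at this point? Bond orders are Wiberg bond orders in the IAO basis and charges are IAO charges, at B3LYP-D3(BJ)/def2-SVP. The two new links show C9-C6 with a bond order of 0.27 at the transition state and O2-C4 with a bond order of 0.17. The bonds of the dipole and the alkyne show N8-O2 with a bond order of 1.43, C9-N8 with a bond order of 2.07 and C6-C4 with a bond order of 2.61. On average the two forming bonds stand at 18% of their change in bond order. The blind forecast that the transition state would be early holds: the saddle point is early. Regarding the course of the path, along the path the bonds change in one stage, and the saddle point has a synchronicity of 0.81 at the transition state.

Between the partners, partner B has given up 0.04 e of charge at the transition state, and partner A has taken up 0.04 e of charge at the transition state. On the frontier orbitals, the gap from the HOMO of partner B to the LUMO of partner A at B3LYP-D3(BJ)/def2-SVP, 5.0 eV, is smaller than the gap from the HOMO of partner A to the LUMO of partner B at B3LYP-D3(BJ)/def2-SVP, 8.3 eV.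

That leaves the energies. Energies are given in electronic energy with zero-point energy at ωB97M-V/def2-TZVP//B3LYP-D3(BJ)/def2-SVP in the gas phase and a barrier is counted from the complex of the two partners, unless something else is named. For the price of reshaping each partner, the electronic distortion energy of partner B at B3LYP-D3(BJ)/def2-SVP in the gas phase, 5.5 kcal/mol, is smaller than that of partner A, 16.7 kcal/mol. The reshaped partners meet with an electronic interaction energy of -12.1 kcal/mol between the two distorted partners at the transition state at B3LYP-D3(BJ)/def2-SVP in the gas phase. For the whole step the calculation gives a reaction energy of -78.8 kcal/mol at ωB97M-V/def2-TZVP//B3LYP-D3(BJ)/def2-SVP in the gas phase, in electronic energy with zero-point energy, between the minima at the two ends of the path.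

Now the height of the saddle point. One figure is a barrier of 10.0 kcal/mol at B3LYP-D3(BJ)/def2-SVP in the gas phase, in electronic energy, above the separated molecules. The figure that the opening asks for is a barrier of 18.5 kcal/mol at ωB97M-V/def2-TZVP//B3LYP-D3(BJ)/def2-SVP in the gas phase, in electronic energy with zero-point energy, above the complex of the two partners. The blind forecast of 13.0 kcal/mol for the barrier in electronic energy with zero-point energy above the complex of the two partners at ωB97M-V/def2-TZVP//B3LYP-D3(BJ)/def2-SVP in the gas phase lies 5.5 kcal/mol under the calculated value.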